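I start with the bonds in `N#C[C-:8]([N+:5](c1ccccc1)=[CH2:9])[C:2](C1CC1)=[O:1]>>N#C[C:8]1=[C:2](C2CC2)[O:1][CH2:9][N:5]1c1ccccc1`. C9-O1 has to form. No bond breaks as drawn. The drawing asks for more than that one new bond, though. N5-C9 drops to a single bond. C2-O1 drops to a single bond. C8-C2 rises to a double bond. Now I read the atoms. C8 carries the cyano group and stands between N5 and C2. N5 carries the phenyl group. C2 carries the cyclopropyl group. C8 has a formal minus and N5 a formal plus. In the product both formal charges are gone. C8, C2, O1, C9 and N5 now make a new five-membered ring. The step drawn here, read from left to right, is a ring closure of an acyl azomethine ylide to a 4-oxazoline.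

I need to fix my ground before any number. The saddle point and the minima on both sides were optimised at B3LYP-D3(BJ)/def2-SVP. Each further level is a single point on those structures. Two questions are open. How high is the saddle point above the open form? How far does that number differ from level to level? Unless something else is named, barriers are counted from the reactant at its lowest located minimum and given in electronic energy, in the gas phase, at B3LYP-D3(BJ)/def2-SVP. For this ring closure, the calculation finds a 6.6 kcal/mol barrier above the reactant at its lowest located minimum, in electronic energy at B3LYP-D3(BJ)/def2-SVP in the gas phase. I take the single points one at a time. The first one returns a 5.8 kcal/mol barrier above the reactant at its lowest located minimum, in electronic energy at B3LYP/6-31G(d)//B3LYP-D3(BJ)/def2-SVP in the gas phase. The second one comes to a 6.6 kcal/mol barrier above the reactant at its lowest located minimum, in electronic energy at B3LYP-D3(BJ)/def2-TZVP//B3LYP-D3(BJ)/def2-SVP in the gas phase. My third single point yields a 6.9 kcal/mol barrier above the reactant at its lowest located minimum, in electronic energy at M06-2X/6-31G(d)//B3LYP-D3(BJ)/def2-SVP in the gas phase. The fourth one ends the list with a 5.2 kcal/mol barrier above the reactant at its lowest located minimum, in electronic energy at ωB97M-V/def2-TZVP//B3LYP-D3(BJ)/def2-SVP in the gas phase.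

Now the other end of the path. Where does the closed ring stand against the open ylide? I keep the same order, with the level of the optimisation at the head. The optimised minima give a -6.5 kcal/mol reaction energy between the reactant and the product, each at its lowest located minimum, in electronic energy at B3LYP-D3(BJ)/def2-SVP in the gas phase. The first single point returns a -7.7 kcal/mol reaction energy between the reactant and the product, each at its lowest located minimum, in electronic energy at B3LYP/6-31G(d)//B3LYP-D3(BJ)/def2-SVP in the gas phase. The second one comes to a -5.1 kcal/mol reaction energy between the reactant and the product, each at its lowest located minimum, in electronic energy at B3LYP-D3(BJ)/def2-TZVP//B3LYP-D3(BJ)/def2-SVP in the gas phase. My third single point yields a -11.9 kcal/mol reaction energy between the reactant and the product, each at its lowest located minimum, in electronic energy at M06-2X/6-31G(d)//B3LYP-D3(BJ)/def2-SVP in the gas phase. The fourth one closes this list with a -11.2 kcal/mol reaction energy between the reactant and the product, each at its lowest located minimum, in electronic energy at ωB97M-V/def2-TZVP//B3LYP-D3(BJ)/def2-SVP in the gas phase.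

I go back to the barrier and line up each single point against the level of the optimisation. I begin where I began before: set against B3LYP-D3(BJ)/def2-SVP, B3LYP/6-31G(d)//B3LYP-D3(BJ)/def2-SVP moves the barrier, counted from the reactant at its lowest located minimum, by 0.8 kcal/mol: the two values count as about the same; both barriers are in electronic energy in the gas phase. For the second single point, set against B3LYP-D3(BJ)/def2-SVP, B3LYP-D3(BJ)/def2-TZVP//B3LYP-D3(BJ)/def2-SVP moves the barrier, counted from the reactant at its lowest located minimum, by 0.0 kcal/mol: the two values count as about the same; both barriers are in electronic energy in the gas phase. I turn to the third: set against B3LYP-D3(BJ)/def2-SVP, M06-2X/6-31G(d)//B3LYP-D3(BJ)/def2-SVP moves the barrier, counted from the reactant at its lowest located minimum, by 0.3 kcal/mol: the two values count as about the same; both barriers are in electronic energy in the gas phase. I finish with the fourth: set against B3LYP-D3(BJ)/def2-SVP, ωB97M-V/def2-TZVP//B3LYP-D3(BJ)/def2-SVP lowers the barrier, counted from the reactant at its lowest located minimum, by 1.4 kcal/mol; both barriers are in electronic energy in the gas phase.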